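`C[C:6]#[N+:4][CH2-:9].C/[CH:3]=[CH:1]\C1CCC1`

Note to self on this pair. Same in both reactions: the partner `[CH2-:9][N+:4]#[C:6]C`, the methyl group on C3 of the alkene, and the bonds that change. Two bonds form, C6-C1 and C9-C3, C6-N4 drops from a triple to a double bond, and C1-C3 drops to a single bond. Drawn out for the cyclobutyl member: `C[C:6]#[N+:4][CH2-:9].C/[CH:3]=[CH:1]\C1CCC1>>C[C:6]1=[N:4][CH2:9][C@H:3](C)[C@@H:1]1C1CCC1`. The product there, `CC1=NC[C@H](C)[C@@H]1C1CCC1`, has a five-membered ring with a carbon-nitrogen double bond in it.

One thing differs: the group on C1. It is a cyclobutyl ring in `C/[CH:3]=[CH:1]\C1CCC1` and a 1,3-dioxolan-2-yl ring in `C/[CH:3]=[CH:1]\C1OCCO1`, where the carbon bound to C1 also carries two oxygens. C1 takes a new bond in this step, and the group sits directly on it. C3, the atom of the other new bond, is the neighbour of C1.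

Open questions. How far apart are the two barriers? Which forming bond registers the swap, C6-C1 at the substituted carbon or C9-C3 on its neighbour? Where does each step end?

Convention for everything below: the setting, unless another is named: electronic energy, ωB97M-V/def2-TZVP//B3LYP-D3(BJ)/def2-SVP, the gas phase, with a barrier measured from the separated molecules. In the calculation, from the cyclobutyl member to the 1,3-dioxolan-2-yl member the barrier in electronic energy above the separated molecules at ωB97M-V/def2-TZVP//B3LYP-D3(BJ)/def2-SVP in the gas phase goes down by 3.1 kcal/mol, from 7.6 kcal/mol to 4.5 kcal/mol.

On to the two transition states, with one note on the bonds: bond orders are Wiberg bond orders in the IAO basis, at B3LYP-D3(BJ)/def2-SVP. Start with C6-C1, the bond at the carbon that holds the group. Here the two members are about the same in the C6-C1 distance, the mean share of their change in bond order that the two forming bonds have made and the synchronicity, all at the transition state. Then C9-C3, on the neighbouring carbon: C9-C3 at the transition state of the 1,3-dioxolan-2-yl member, 2.54 Å, is longer than that bond at the transition state of the cyclobutyl member, 2.47 Å.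

Now each structure on its own terms, the two forming bonds side by side. C6-C1 at the transition state of the cyclobutyl member, 2.45 Å, and C9-C3, 2.47 Å, are about the same, and C6-C1 at the transition state of the 1,3-dioxolan-2-yl member, 2.45 Å, is shorter than C9-C3, 2.54 Å. As for progress, C9-C3 and C6-C1 are about equally far along at the transition state of the cyclobutyl member, and C9-C3 and C6-C1 are about equally far along at the transition state of the 1,3-dioxolan-2-yl member. On the position along the path, the transition state is early in both members.

As for where the step ends, the reaction energy in electronic energy between the separate, relaxed molecules of the two sides at ωB97M-V/def2-TZVP//B3LYP-D3(BJ)/def2-SVP in the gas phase for the cyclobutyl member, -77.7 kcal/mol, is higher than that for the 1,3-dioxolan-2-yl member, -80.1 kcal/mol.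

Worth keeping beside the barrier comparison from above: the barrier in electronic energy above the separated molecules at B3LYP-D3(BJ)/def2-SVP in the gas phase for the 1,3-dioxolan-2-yl member, 0.9 kcal/mol, is lower than that for the cyclobutyl member, 4.8 kcal/mol.

And the C9-C3 distance at the transition state, does it go along with the barrier?

In this pair the lower barrier in electronic energy above the separated molecules at ωB97M-V/def2-TZVP//B3LYP-D3(BJ)/def2-SVP in the gas phase goes with the longer C9-C3 distance at the transition state.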